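A: On seeing the two structures, the forecaster thought of a methyl group walking from one heteroatom to its neighbour. The starting material is `CC(C)=[N:5][O:8][CH3:1]` and the product is `CC(C)=[N+:5]([O-:8])[CH3:1]`.

B: What do the drawings alone settle?

A: The methyl carbon C1 is bonded to O8 at the start and to N5 at the end. N5 and O8 are bonded to each other on both sides of the arrow. The product is drawn with a positive formal charge on nitrogen and a negative one on oxygen. The two methyl groups on the imine carbon are not among the reacting atoms.

B: How did the forecaster picture the passage?

A: The forecaster pictured the migrating carbon held by both heteroatoms at once as it crosses the nitrogen-oxygen bond. It reasoned that the methyl group would have to flatten and take on partial positive character. It expected the nitrogen lone pair to take up the carbon while the nitrogen-oxygen unit rearranges toward the oxide form.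

B: And the two spectator methyl groups?

A: The forecaster judged that they would matter little for the reacting centres.

B: Where along the migration did it put the saddle point?

A: The forecaster reasoned that the charge-separated product should not lie below the starting ether. It therefore expected a central transition state. The two partial bonds to C1 should, it thought, be almost equal and clearly stretched beyond ordinary single bonds.

B: And the height of the climb?

A: The forecaster argued that no cheap route exists for an uncatalysed alkyl shift of this kind. It expected bond making and bond breaking both to be far along at the top, so the barrier should be very high.

B: Then the geometry. What does the breaking bond look like?

A: The optimised reactant has a C1-O8 distance of 1.41 Å at the reactant end of the path. The saddle point shows a C1-O8 distance of 1.86 Å at the transition state. On that distance, the forecast of 1.92 Å for C1-O8 came out 0.06 Å too long, which counts as a hit.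

B: The bond to nitrogen?

A: There the saddle point has a C1-N5 distance of 1.79 Å, and the finished bond arrives at a C1-N5 distance of 1.47 Å at the product end of the path. The blind forecast of 1.95 Å for C1-N5 at the transition state came out 0.16 Å too long.

B: Lengths are one gauge. How far have the bonds come by bond order?

A: A convention is needed here: charges are IAO charges and bond orders are Wiberg bond orders in the IAO basis, at B3LYP-D3(BJ)/def2-SVP. The calculation finds C1-N5 with a bond order of 0.51 at the transition state and C1-O8 with a bond order of 0.40. As progress, C1-N5 stands at 53% of its change in bond order, and C1-O8 stands at 63% of its change in bond order.

B: And as an average?

A: The two forming and breaking bonds have made 58% of their change in bond order on average. As for the path itself, the path has a single stage. For the place of the saddle point, the blind forecast that the transition state would be central holds: the saddle point is central.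

B: Do the charges move on the way?

A: Oxygen carries -0.29 e on O8 at the reactant end of the path and -0.47 e on O8 at the transition state. Nitrogen carries -0.15 e on N5 at the reactant end of the path and 0.00 e on N5 at the transition state. The methyl carbon has -0.16 e on C1 at the reactant end of the path and -0.15 e on C1 at the transition state.

B: Now the energies. Counted how?

A: In this way: barriers are counted from the minimum at the reactant end of the path; unless something else is named they are given in electronic energy, in the gas phase, at ωB97M-V/def2-TZVP//B3LYP-D3(BJ)/def2-SVP. The two ends of the path are separated by a reaction energy of 7.4 kcal/mol in electronic energy between the minima at the two ends of the path at ωB97M-V/def2-TZVP//B3LYP-D3(BJ)/def2-SVP in the gas phase.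

B: How high is the top?

A: The methyl shift comes with a barrier of 76.7 kcal/mol in electronic energy above the minimum at the reactant end of the path at ωB97M-V/def2-TZVP//B3LYP-D3(BJ)/def2-SVP in the gas phase. Set against that value, the blind forecast of 58.0 kcal/mol for the barrier in electronic energy above the minimum at the reactant end of the path at ωB97M-V/def2-TZVP//B3LYP-D3(BJ)/def2-SVP in the gas phase came out 18.7 kcal/mol too low.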